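`C[S@:7](=[O:8])[CH2:2][CH2:4]c1cccc(F)c1>>C[S:7][OH:8].Fc1cccc([CH:4]=[CH2:2])c1`

`COc1ccccc1[CH2:4][CH2:2][S@@:7](C)=[O:8]>>COc1ccccc1[CH:4]=[CH2:2].C[S:7][OH:8]`

Taken from left to right as drawn, the one reaction is a sulfoxide syn elimination and so is the other.

The 3-fluorophenyl member and the 2-methoxyphenyl member share the same reacting core: one molecule on the left-hand side, two on the right-hand side. On the left-hand side of each, sulfur S7 carries a methyl group and the oxygen O8 and is bonded to C2, and C2 is bonded to C4, which holds H4 and an aryl ring. On the right-hand side stand a small molecule with the methyl group and O8 on S7 and the former H4 on O8, and an alkene made of C2 and C4, with the aryl ring on C4. The new bond to hydrogen is H4-O8, which forms. H4-C4 breaks, and C2-S7 breaks. C4-C2 rises to a double bond, and S7-O8 drops to a single bond. The one group changed is the aryl ring on C4: the 3-fluorophenyl member has fluorine at the meta position of that ring, and the 2-methoxyphenyl member has a methoxy group at the ortho position. On both sides of each reaction, the ring is bonded directly to C4, an atom whose bonds change, and the fluorine or the methoxy group stands further off, on the ring.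

Reaction energies are ranked with their signs, the more negative being the lower, and not ranked at 1.0 kcal/mol or less apart; only the medium changes; the reaction energies stay electronic and at B3LYP-D3(BJ)/def2-SVP; the four numbers rest on the structures optimised in the gas phase; a reaction energy is, for both members, the difference between the separate, relaxed molecules of the two sides, left-hand side subtracted from right-hand side.

In the gas phase, 10.8 kcal/mol is computed as the reaction energy of the 3-fluorophenyl member, 12.2 kcal/mol as that of the 2-methoxyphenyl member; the difference comes to 1.4 kcal/mol, and the lower value belongs to the 3-fluorophenyl member.

In a conductor-like polarizable continuum model of toluene the 3-fluorophenyl member shows a reaction energy of 11.2 kcal/mol, the 2-methoxyphenyl member one of 12.5 kcal/mol: a difference of 1.3 kcal/mol, and the 3-fluorophenyl member lies lower.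

Subtracting the 3-fluorophenyl member's reaction energy from the 2-methoxyphenyl member's gives the energy of a formal exchange: the 2-methoxyphenyl member's reaction forwards, the 3-fluorophenyl member's backwards.

Putting the conductor-like model of toluene in place of the gas phase shifts the 3-fluorophenyl member's reaction energy by +0.4 kcal/mol and the 2-methoxyphenyl member's by +0.3 kcal/mol; the difference reads +1.4 kcal/mol in the gas phase and +1.3 kcal/mol in the conductor-like model of toluene and so changes by 0.1 kcal/mol.

Within the class (74 counted pairs from 69 reactions), a reaction energy shifts by 0.3 kcal/mol in the median, a difference by 0.5 kcal/mol (sizes only); eight in ten differences change by 0.9 kcal/mol at most; ranking is possible in the gas phase for 47 pairs: in the conductor-like model of toluene the ranking comes out the same in 44, opposite in none, too close to call in 3; this pair is part of that count.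

In the case of one more pair from this class, no correction is applied: the difference in the gas phase is taken over in the conductor-like model of toluene, and eight times out of ten that misses by 0.9 kcal/mol or less; in 44 of the 47 ranked pairs the lower member stays the same; single reaction energies are shifted no more than differences in this class: 0.3 kcal/mol against 0.5 kcal/mol in the median; what is measured is the change of medium, not the error of the continuum model.

Carried over unchanged, this pair's difference would be off by 0.1 kcal/mol, within the 0.9 kcal/mol allowed; in the gas phase as in the conductor-like model of toluene, the lower reaction energy belongs to the 3-fluorophenyl member.

How often such an estimate holds was counted on some computed cases of the class; for further cases it may hold less often.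

The def2-SVP basis is too small for the bonds of oxidised sulfur. On the same geometries the more reliable ωB97M-V/def2-TZVP gives gas-phase reaction energies of +18.0 kcal/mol for the 3-fluorophenyl member and +20.0 kcal/mol for the 2-methoxyphenyl member.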